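I read the step as drawn: `n1n(-c2ccccc2)c2c(C3(CC[N:4](CC(C)C)CC3)O[C@H](C2)OC)c1.[CH3:6][Br:5]>>CO[C@H]1Cc2c(cnn2-c2ccccc2)[C@]2(CC[N@@+:4](CC(C)C)([CH3:6])CC2)O1.[Br-:5]`. I begin with the nitrogen. N4 carries three carbons: two ring methylenes and the methylene of an isobutyl group. It carries no hydrogen. The substrate holds a saturated ring of six atoms, and this ring shares one carbon with a second ring. That shared carbon bears an oxygen. Two methylene groups separate N4 from it on each side. Now the other partner. C6 is a methyl carbon, with three hydrogens and Br5 on it. In the product N4 bears four carbons and a formal positive charge, and the bromide stands alone with a negative charge. Two bonds change: N4-C6 forms and C6-Br5 breaks. The change drawn is a displacement of halide from an alkyl halide by a tertiary amine.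

How high is the barrier of this step? Which kind of energy do I quote? From where do I count it? I commit to the terms: barriers count from the separate molecules, in gas-phase electronic energy, except where stated. The source of both geometries and energies is OrbMol v2 (a neural network potential). The saddle point carries a 20.9 kcal/mol barrier, in electronic energy, above the separate molecules. The path began from one initial conformer.

Now I leave the bare electronic energy and go to free energy. Low modes after Grimme means that each vibration's entropy lies between that of a harmonic oscillator and that of a free rotor, the softer the vibration the closer to the rotor, while zero-point energy and enthalpy stay harmonic. On the scale of free energy (low modes treated after Grimme, 298 K, 1 atm), the barrier from the isolated molecules stands 14.2 kcal/mol above its value in electronic energy. I write the result down: the saddle point carries a 35.1 kcal/mol barrier, in free energy, above the separate molecules.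

Next question: where does the count begin? The electronic barrier is 3.5 kcal/mol higher from the two partners' complex than from the isolated molecules. The saddle point then shows a 24.4 kcal/mol barrier, in electronic energy, above the two partners' complex. The same saddle point also carries a 27.6 kcal/mol barrier, in free energy, above the two partners' complex. The potential approximates ωB97M-V with def2-TZVPD.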